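`[BH3-:8][NH3+:4].Fc1c(F)c(F)c(C[CH:1]=[O:3])c(F)c1F`

A methylene group links a pentafluorophenyl ring, with fluorine at all five open ring positions, to the aldehyde carbon C1 of `Fc1c(F)c(F)c(C[CH:1]=[O:3])c(F)c1F`, where C1 and O3 share a double bond. The amine borane `[BH3-:8][NH3+:4]` carries three hydrogens on B8, H8 among them, and three on N4, H4 among them, with a formal negative charge on B8 and a formal positive charge on N4. The right side of the arrow holds the aminoborane `[BH2:8][NH2:4]`, in which B8 and N4 each bear two hydrogens and neither bears a formal charge, and the alcohol `Fc1c(F)c(F)c(C[CH2:1][OH:3])c(F)c1F`. As drawn, from left to right, this step is a transfer of two hydrogens from an amine borane to a carbonyl group. H8, bonded to B8 on the left, is bonded to C1 on the right: B8-H8 breaks and H8-C1 forms. H4, bonded to N4 on the left, is bonded to O3 on the right: H4-N4 breaks and H4-O3 forms. C1-O3 drops to a single bond. In the alcohol, C1 is a second methylene carbon, next to the one that links it to the ring, and O3 is the oxygen of a hydroxyl group. As drawn, B8 and N4 each make four bonds on the left and three on the right. The aldehyde carries no formal charge, and the alcohol carries none either. Both reaction energies are differences between the separate, relaxed molecules of the two sides, product side less reactant side; in this class two molecules become two others; energies, geometries and harmonic frequencies alike come from B3LYP-D3(BJ)/def2-SVP, gas phase; free energies are for ideal gases at 298.15 K, each species at 1 atm. This step has an electronic reaction energy of -23.7 kcal/mol; in free energy it stands at -21.0 kcal/mol: a correction of +2.7 kcal/mol. By itself the entropy term is +0.9 kcal/mol: no molecule is gained or lost, so little free motion is traded for vibration or back; zero-point energy and thermal enthalpy make up the other +1.8 kcal/mol of the correction. Leaving the class aside and counting all 2,071 computed steps in which two molecules become two others, none larger than 23 non-hydrogen atoms, the corrections have their median at +1.9 kcal/mol; +0.1 kcal/mol to +3.7 kcal/mol holds four in five; without a class to go by, the estimate is the electronic reaction energy plus 1.9 kcal/mol, give or take 1.8 kcal/mol. A step run backwards has the opposite correction, though, so that estimate holds only for steps like those counted. Counting this class alone, 296 steps give a median correction of +2.2 kcal/mol, four in five between +1.1 kcal/mol and +2.9 kcal/mol; the step told here stands inside that range. With the class known, add 2.2 kcal/mol to a further step's electronic reaction energy to get the one in free energy, with a margin of 1.1 kcal/mol (how far that range reaches from its median); a margin here is on the correction alone, not on the reaction energy's own accuracy. Here the rule by the count of molecules yields -21.8 kcal/mol and the calculation -21.0 kcal/mol: a gap of 0.8 kcal/mol, inside that rule's margin of 1.8 kcal/mol. Worked with the class's median, -23.7 kcal/mol plus 2.2 kcal/mol comes to -21.5 kcal/mol, 0.5 kcal/mol from the computed -21.0 kcal/mol, inside the class's margin of 1.1 kcal/mol; of the two the class's rule lands nearer.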